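`C1CC1[NH2+:8][BH3-:1].C[C@H](Br)[CH:2]=[O:4]`

Two bonds have to be made, H8-O4 and H1-C2, and two have to be broken, H8-N8 and B1-H1. Written out with its atom labels, the reaction is `C1CC1[NH2+:8][BH3-:1].C[C@H](Br)[CH:2]=[O:4]>>C1CC1[NH:8][BH2:1].C[C@H](Br)[CH2:2][OH:4]`. As drawn, from left to right, this step is a transfer of two hydrogens from an amine borane to a carbonyl group.

Start with what stands left of the arrow. In `[BH3-:1][NH2+:8]C1CC1`, N8 holds a ring of three carbons, the hydrogen H8, one further hydrogen and the boron B1, and B1 holds H1 and two further hydrogens. As drawn, N8 carries the plus charge and B1 the minus charge. In `C[C@H](Br)[CH:2]=[O:4]`, C2 is double-bonded to O4 and carries one hydrogen, and its neighbour is a stereocentre with a bromine and a methyl group. The plan on the right of the arrow is plain to read: H1 moves from boron to C2, H8 moves from nitrogen to O4, so C2-O4 drops to a single bond. The ring of three carbons and the stereocentre look the same on both sides of the arrow. I want to follow these two hydrogens along the path.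

For the numbers below, energies are given in electronic energy at B3LYP-D3(BJ)/def2-SVP in the gas phase and a barrier is counted from the complex of the two partners, unless something else is named. Also, bond orders are Wiberg bond orders in the IAO basis.

Take H8 and H1, the two hydrogens on the move, and the four bonds that hold or receive them. In the calculation, once 1% of the stretch of the path in which the bonds change lies behind, the electronic energy at B3LYP-D3(BJ)/def2-SVP in the gas phase has come to 6.7 kcal/mol above the complex of the two partners; H8-O4 measures 1.79 Å (bond order 0.07), H1-C2 measures 2.06 Å (0.07), H8-N8 measures 1.03 Å (0.82), B1-H1 measures 1.24 Å (0.89).

Where on the path does the transition state lie? 42% of the stretch of the path in which the bonds change lies before the transition state. And how much of the bond change has happened there? The four forming and breaking bonds have made 31% of their change in bond order at the transition state, on average: by that measure (under 40% early, over 60% late) it is early; where it lies on the way, in per cent of the stretch, is another measure. How high is the climb to that point? Computed, it comes out as a 9.3 kcal/mol barrier in electronic energy above the complex of the two partners at B3LYP-D3(BJ)/def2-SVP in the gas phase. Beside it stands a 13.0 kcal/mol barrier in electronic energy above the complex of the two partners at ωB97M-V/def2-TZVP//B3LYP-D3(BJ)/def2-SVP in the gas phase. The path runs in one stage.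

Does H8 leave N8 and reach O4 in one movement, or one bond after the other? Along the path H8-O4 and H8-N8 change together. In numbers, H8-O4 reaches half of its change at 52% of the stretch of the path in which the bonds change, and H8-N8 reaches half of its change at 52% of that stretch. And H1, moving from B1 to C2? B1-H1 reaches half of its change at 45% of that stretch, and H1-C2 reaches half of its change at 46% of that stretch. Which of the two new bonds has come further at the transition state? H1-C2 is further along than H8-O4 at the transition state.

Now look once more at O4 and C2, where the two hydrogens arrive. On the computed path, once 74% of the stretch of the path in which the bonds change lies behind, the electronic energy at B3LYP-D3(BJ)/def2-SVP in the gas phase has come to 7.8 kcal/mol below the complex of the two partners; H8-O4 measures 0.99 Å (bond order 0.74), H1-C2 measures 1.11 Å (0.83), H8-N8 measures 1.68 Å (0.13), B1-H1 measures 1.74 Å (0.11). At 74% of that stretch the path is not yet at its end: the energy there lies 10.0 kcal/mol above the minimum at the product end of the path. Over the whole path the calculation gives a reaction energy that comes to -17.8 kcal/mol in electronic energy between the minima at the two ends of the path at B3LYP-D3(BJ)/def2-SVP in the gas phase.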